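The two reactants are the aminodiene `C=C/C=C/N`, written with labels as `N/[CH:5]=[CH:2]/[CH:3]=[CH2:8]`, and dihydrogen, `[H][H]`. The amino group stands on C5, one end of the four-carbon chain; the other end, C8, is an unsubstituted methylene carbon, and C2 and C3 lie between them. The product is `N[CH2:5]/[CH:2]=[CH:3]\[CH3:8]`. Reading reactants against product, C5-Ha forms and C8-Hb forms, while Ha-Hb breaks. C5-C2 drops to a single bond, C8-C3 drops to a single bond, and C2-C3 rises to a double bond. At the transition state the reacting atoms form a ring of six atoms.

What would one expect from these structures alone? The forecaster reasoned that both hydrogen atoms would pass to the chain ends within one transition state and with no intermediate, so that the path should run in one stage. The forecaster argued that the bond of dihydrogen is strong and nonpolar and would have to stretch before the new bonds to carbon could compensate, so that a costly barrier was expected. The forecaster thought that the amino group would push electron density toward the remote end C8 and would let C5 carry positive character. From this polarisation it reasoned that Hb should move to C8 as a proton-like fragment, and that Ha should reach C5 afterwards as a hydride-like fragment. The forecaster judged that the stretching required of dihydrogen would keep the transition state from being early, and that the support of the amino group would spare the system from going all the way, so that its position was expected to be central.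

Two conventions are needed to follow the computed path. For energies, unless something else is named, an energy here is an electronic energy at B3LYP-D3(BJ)/def2-SVP in the gas phase, and a barrier is counted from the complex of the two partners. For the bonds, by bond order is meant the Wiberg bond order in the IAO basis, by charge the IAO charge.

A useful place to inspect the three bonds to hydrogen is on the reactant side of the summit, where at 48% of the stretch of the path in which the bonds change the electronic energy at B3LYP-D3(BJ)/def2-SVP in the gas phase is 25.4 kcal/mol above the complex of the two partners, with C5-Ha at 1.78 Å (bond order 0.21), C8-Hb at 1.63 Å (0.27), Ha-Hb at 0.88 Å (0.67). On the location of the summit itself, the transition state comes at 57% of the stretch of the path in which the bonds change. The climb comes out as a barrier of 26.5 kcal/mol in electronic energy above the complex of the two partners at B3LYP-D3(BJ)/def2-SVP in the gas phase. On the same geometries, the second level of theory yields a barrier of 31.4 kcal/mol in electronic energy above the complex of the two partners at ωB97M-V/def2-TZVP//B3LYP-D3(BJ)/def2-SVP in the gas phase. Regarding the height, the blind forecast of 38.0 kcal/mol for the barrier in electronic energy above the complex of the two partners at B3LYP-D3(BJ)/def2-SVP in the gas phase came out 11.5 kcal/mol too high. The blind forecast that the transition state would be central holds: judged by how far the bond changes have come, the transition state is central.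

What remains to be looked at is the product end of the stretch, and the state of the three bonds there. In the calculation, at 100% of the stretch of the path in which the bonds change the electronic energy at B3LYP-D3(BJ)/def2-SVP in the gas phase is 11.1 kcal/mol below the complex of the two partners, with C5-Ha at 1.18 Å (bond order 0.87), C8-Hb at 1.13 Å (0.91), Ha-Hb at 1.64 Å (0.03).

How are the bond changes distributed along the way? For the bond of dihydrogen, Ha-Hb reaches half of its change at 59% of the stretch of the path in which the bonds change. For the two bonds to carbon, C8-Hb reaches half of its change at 63% of that stretch, and C5-Ha reaches half of its change at 66% of that stretch. As to the sequence, the blind forecast that C8-Hb would change before C5-Ha along the path stays open: the calculation does not settle it. On the form of the profile, the forecast that the path would run in one stage holds: the path has a single stage.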